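The first line on the board is the ring `O=C1CC[N+:3](=[CH2:7])[N-:9]1`. C7 is a methylene end joined by a double bond to N3, and N3 carries the formal positive charge. N9 carries the formal negative charge and sits next to the ring carbonyl. The ethoxy member brings the alkyne `CCO[C:5]#[CH:2]`, with the ethoxy group on C5 and a lone hydrogen on C2. The trifluoromethyl member brings `FC(F)(F)[C:5]#[CH:2]`, with the trifluoromethyl group on C5 and the same lone hydrogen on C2. The ring stays as it is in both. The group we vary therefore sits directly on an atom that gains a bond.

Let us write the whole step for the ethoxy member: `O=C1CC[N+:3](=[CH2:7])[N-:9]1.CCO[C:5]#[CH:2]>>CCO[C:5]1=[CH:2][N:9]2C(=O)CC[N:3]2[CH2:7]1`. C7-C5 forms and N9-C2 forms. C7-N3 drops to a single bond. C5-C2 is drawn triple in the alkyne and double in the product.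

The forecaster reasoned that a trifluoromethyl group on C5 would make C2 the electrophilic site. It expected the nucleophilic N9 to meet that site and the electrophilic C7 to meet C5. The forecaster argued that an ethoxy group would push density onto C2 and would leave both new bonds in the disfavored sense. It concluded that the trifluoromethyl member would have the lower barrier by a distinct gap.

Unless something else is named, an energy here is an electronic energy at ωB97M-V/def2-TZVP on geometries from B3LYP-D3(BJ)/def2-SVP in the gas phase and a barrier is counted from the separated molecules. As to the order of the two members, the blind forecast that the trifluoromethyl member would have the lower barrier holds: the barrier in electronic energy above the separated molecules at ωB97M-V/def2-TZVP//B3LYP-D3(BJ)/def2-SVP in the gas phase for the ethoxy member, 10.1 kcal/mol, is higher than that for the trifluoromethyl member, 3.7 kcal/mol. In the calculation, the barrier in electronic energy above the separated molecules at ωB97M-V/def2-TZVP//B3LYP-D3(BJ)/def2-SVP in the gas phase of the ethoxy member lies 6.4 kcal/mol above that of the trifluoromethyl member. The blind forecast of 5.0 kcal/mol for the gap by which the trifluoromethyl member would lie below the other, both barriers taken in electronic energy above the separated molecules at ωB97M-V/def2-TZVP//B3LYP-D3(BJ)/def2-SVP in the gas phase, came out 1.4 kcal/mol too small, which counts as a hit. We can add one line for the board: the barrier in electronic energy above the separated molecules at B3LYP-D3(BJ)/def2-SVP in the gas phase for the trifluoromethyl member, -0.4 kcal/mol, is lower than that for the ethoxy member, 6.1 kcal/mol.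

Now we turn to the transition states. By bond order is meant the Wiberg bond order in the IAO basis, by charge the IAO charge, at B3LYP-D3(BJ)/def2-SVP. What happens at the carbon that carries the group? At C5 the optimised structures show that the charge on C5 at the transition state of the trifluoromethyl member, -0.16 e, is more negative than that at the transition state of the ethoxy member, 0.10 e. At C2, the carbon with the hydrogen, the charge on C2 at the transition state of the trifluoromethyl member, -0.12 e, is more positive than that at the transition state of the ethoxy member, -0.30 e.

Then we take the forming bonds C7-C5 and N9-C2. For the trifluoromethyl member, C7-C5 and N9-C2 are about equally far along at the transition state of the trifluoromethyl member. How evenly do the two bonds change across the pair? Here we find that the synchronicity at the transition state of the ethoxy member, 0.81, is smaller than that at the transition state of the trifluoromethyl member, 0.94. On the position along the path, the transition state is early in both members. We also note that the two members are about the same in the mean share of their change in bond order that the two forming bonds have made, the charge on C7 and the charge on N9, all at the transition state. And where does each step end? We write down that the reaction energy in electronic energy between the separate, relaxed molecules of the two sides at ωB97M-V/def2-TZVP//B3LYP-D3(BJ)/def2-SVP in the gas phase for the trifluoromethyl member, -66.4 kcal/mol, and that for the ethoxy member, -66.1 kcal/mol, are about the same.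

Does the charge on C2 at the transition state go along with the barrier here?

In this pair the lower barrier in electronic energy above the separated molecules at ωB97M-V/def2-TZVP//B3LYP-D3(BJ)/def2-SVP in the gas phase goes with the less negative charge on C2 at the transition state.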